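What sits on the reacting atoms can be read from the reaction as drawn: `C[OH:4].[H]/N=[C:7](/C)[CH:2](N)O>>N[CH2:2]O.[H]/N=[C:7](/C)[O:4]C`.

A class here gathers steps in which the same bonds change; in this step a carbon-hydrogen bond forms, a carbon-oxygen bond forms, a carbon-carbon bond breaks and a hydrogen-oxygen bond breaks; its fellow members are steps that start from two molecules, from a public data set, recomputed here. The class takes in which changing bonds share an atom and leaves out all else in a structure; in size the members go up to 10 non-hydrogen atoms.

What are the two molecules, and what does each reacting atom carry? The molecule on the left is methanol, in which O4 bears a methyl group and H4. Its partner holds C7 and C2 side by side. C7 is an imine carbon: it has a double bond to a nitrogen that bears one hydrogen, and it also bears a methyl group. C2 bears an amino group, a hydroxyl group and one hydrogen.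

Which bonds change, and between which atoms? H4 is bonded to O4 on the left of the arrow and to C2 on the right: O4-H4 breaks and C2-H4 forms. C7 is bonded to C2 on the left and to O4 on the right: C2-C7 breaks and C7-O4 forms.

Which atoms make up the ring at the saddle point? C2, C7, O4 and H4 form a ring of four atoms there, in that order around it.

What is new on the right of the arrow? Two separate molecules stand there. One is aminomethanol, whose C2 bears two hydrogens, an amino group and a hydroxyl group. In the other, C7 bears a methoxy group, a methyl group and the double bond to nitrogen.

The two barriers are taken from the separated molecules; one level serves throughout, B3LYP-D3(BJ)/def2-SVP, for geometries and harmonic frequencies too; free energies are for ideal gases at 1 atm each, 298.15 K; in this class two molecules meet at the saddle point. To reach a free energy of activation the electronic barrier is corrected for zero-point energy, for thermal enthalpy and, through minus the temperature times its change, for entropy. +7.3 kcal/mol: that is the correction of this step, whose barrier is 71.5 kcal/mol in electronic energy and 78.8 kcal/mol in free energy. By itself the entropy term is +11.3 kcal/mol: two molecules that moved freely are one unit at the saddle point, and that motion is now vibration. In the 66 steps counted for this class the median correction is +7.8 kcal/mol, four in five from +6.5 kcal/mol to +9.8 kcal/mol; this step's correction lies inside that range. The rule to carry over: electronic barrier plus 7.8 kcal/mol gives the barrier in free energy, within 2.0 kcal/mol for at least four in five counted steps. This step's own sum, 79.3 kcal/mol, misses the computed 78.8 kcal/mol by 0.5 kcal/mol: inside the margin. B3LYP-D3(BJ)/def2-SVP puts this step's electronic barrier too low: on the same geometries ωB97M-V/def2-TZVP gives 80.9 kcal/mol.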